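`CC(C)(C)[NH:5]c1nc(N)c(C(=O)N=C(N)N)n[c:6]1[I:2].[Cu:1]<-1(<-[n]2ccccc2-c2[n]1cccc2)[N:4]1CCCC1=[O:3]`

Across this step the pyridine rings of the chelate and the lactam nitrogen N4 stay on Cu1, and the pyrazine ring keeps its amino group, its tert-butylamino group and its acylguanidine chain. The partners are an iodopyrazine and a copper complex of bipyridine: `CC(C)(C)[NH:5]c1nc(N)c(C(=O)N=C(N)N)n[c:6]1[I:2].[Cu:1]<-1(<-[n]2ccccc2-c2[n]1cccc2)[N:4]1CCCC1=[O:3]>>[Cu:1]<-1([N:4]2C(CCC2)=[O:3])([c:6]2nc(c(N)nc2[NH:5]C(C)(C)C)C(=O)N=C(N)N)([I:2])<-[n]2ccccc2-c2cccc[n]21`. What happens here is the cleavage of an aryl-halogen bond at a neutral copper complex, an oxidative addition. The atom C6 is the ring carbon between a pyrazine nitrogen and the carbon that carries the tert-butylamino group, and I2 is the iodine attached to it. By the drawing, Cu1-C6 and Cu1-I2 form, and C6-I2 breaks. Behind the geometries and energies stands the neural network potential OrbMol v2. On the copper side, the drawing gives the ligand set. Arrows in the drawing mark ligands that give both electrons of the bond. In the starting complex Cu1 holds bipyridine and a deprotonated pyrrolidinone. The drawing leaves several matters open. Which spin state does the complex carry? The complex was taken as a singlet throughout. Do the partners start as separate molecules, and does the iodine already touch the metal? The two drawn molecules form a single complex at the start, and the aryl halide is not yet bound to Cu1 at the start, and its approach is part of the climb. This is one step of the cycle, from a complex treated as already formed. What shape do the atoms take at each point? The breaking bond comes first. At the saddle point C6-I2 stands at 2.43 Å; it is 2.10 Å before the step and 3.06 Å after the step. The new bonds to the metal follow. Cu1-C6 goes from 2.06 Å in the transition state to 1.90 Å after the step, and Cu1-I2 is 2.56 Å at the transition state and 2.52 Å after the step. The angles at the metal and the lactam contact complete the picture around Cu1. At the saddle point the angle C6-Cu1-I2 is 62°, after the step 86°. The angle N4-Cu1-C6 is 96° in the transition state and 82° after the step. At the saddle point Cu1-N4 is 1.98 Å, after the step 1.92 Å. Does the amine hydrogen H5, on the nitrogen that carries the tert-butyl group, keep its contact with the lactam oxygen O3? The distance H5···O3 moves from 2.0 Å through 2.1 Å at the saddle point to 2.1 Å. How much energy does the climb take, and where does the product lie? OrbMol v2 stands in for ωB97M-V/def2-TZVPD. Zero-point energy is left out of the electronic energies. The scale is gas-phase electronic energy, from the starting minimum; a small network taught on similar steps at ωB97M-V/def2-TZVPD corrected the electronic energies. The step demands a 17.8 kcal/mol barrier. Just one starting conformer and arrangement of the partners was followed. The second minimum sits 11.1 kcal/mol above the first, and that minimum faces a return barrier of 6.7 kcal/mol.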